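`C[C:4]1=[CH:3][CH2:6][C:7](c2cccc(F)c2)=[CH:10][CH2:9]1`

A methyl group sits on C4 and a meta-fluorophenyl group on C7 in `C[C:4]1=[CH:3][CH2:6][C:7](c2cccc(F)c2)=[CH:10][CH2:9]1>>C[c:4]1[cH:3][cH:6][c:7](-c2cccc(F)c2)[cH:10][cH:9]1.[H][H]`, and each of those two ring carbons has a methylene carbon beside it: C9 next to C4, C6 next to C7. As drawn, from left to right, this step is a loss of dihydrogen from a cyclohexa-1,4-diene to an arene. The reactant `C[C:4]1=[CH:3][CH2:6][C:7](c2cccc(F)c2)=[CH:10][CH2:9]1` is a six-membered carbon ring with C3-C4 and C7-C10 drawn as its two double bonds. The two methylene carbons, C6 and C9, are the reacting atoms; C3 and C4 link them on one side of the ring, C7 and C10 on the other. C6 carries H6 and a second hydrogen, and C9 carries H9 and a second hydrogen. In this step H6-C6 breaks, C9-H9 breaks, and H6-H9 forms, giving dihydrogen, `[H][H]`. The other product, `C[c:4]1[cH:3][cH:6][c:7](-c2cccc(F)c2)[cH:10][cH:9]1`, has a new benzene ring, in which C6 and C9 each bear one hydrogen and C6-C3, C6-C7, C4-C9 and C9-C10 gain double-bond character. The geometries come from B3LYP-D3(BJ)/def2-SVP; the barriers, electronic energies in the gas phase, count from the reactant at its lowest located minimum. This step's barrier reads 46.5 kcal/mol at B3LYP-D3(BJ)/def2-SVP and 46.8 kcal/mol at B3LYP-D3(BJ)/def2-TZVP, a move by +0.3 kcal/mol. Eight of ten of the 100 steps of its class computed alike show a move between +0.2 kcal/mol and +0.6 kcal/mol, with a median of +0.4 kcal/mol: this step lies inside that span. For a next step computed alike expect the barrier at B3LYP-D3(BJ)/def2-TZVP within 0.2 kcal/mol of its barrier at B3LYP-D3(BJ)/def2-SVP plus the class's median: it held in eight of ten or more of these steps. With nothing added this step's barriers at B3LYP-D3(BJ)/def2-SVP and at B3LYP-D3(BJ)/def2-TZVP lie 0.3 kcal/mol apart; once the median is added the distance is 0.1 kcal/mol (the sum: 46.9 kcal/mol): within the allowance. This step is itself among the 100 steps counted.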